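Five atoms form the ring at the saddle point of `[N-:8]=[N+:6]=[O:2].CC[CH:1]=[C:3](C)C>>CC[C@H:1]1[O:2][N:6]=[N:8][C:3]1(C)C`: O2, N6 and N8 from the one molecule, C1 and C3 from the other. The step drawn here, read from left to right, is a 1,3-dipolar cycloaddition of nitrous oxide to an alkene.

Reading the drawing the way I read any scheme, the oxygen end of the three-atom chain goes to C1, the alkene carbon that carries the ethyl group and a hydrogen. The terminal nitrogen, N8, goes to C3, the alkene carbon with the two methyl groups. So two bonds form, O2-C1 and N8-C3. C1-C3 drops to a single bond, and O2-N6 drops to a single bond as well. The chain and the two alkene carbons end up in one closed ring.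

What I want from a computed result is plain. How high is the barrier for this step? What does the reaction energy come to? And how much do those two numbers differ from one level to another?

The saddle point and the minima on both sides were optimised at B3LYP-D3(BJ)/def2-SVP, and every other level below is a single-point calculation on those optimised structures. The level is B3LYP-D3(BJ)/def2-SVP in the gas phase, the energies are given in electronic energy and a barrier is counted from the separated molecules, unless something else is named. The starting molecules have to clear a 22.5 kcal/mol barrier at B3LYP-D3(BJ)/def2-SVP in the gas phase, in electronic energy, above the separated molecules. For the overall change, the calculation has a -9.9 kcal/mol reaction energy at B3LYP-D3(BJ)/def2-SVP in the gas phase, in electronic energy, between the separate, relaxed molecules of the two sides.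

Now take the level that shares its basis set with the geometry's own. The step here has to clear a 28.7 kcal/mol barrier at B3LYP/def2-SVP//B3LYP-D3(BJ)/def2-SVP in the gas phase, in electronic energy, above the separated molecules. Its overall change comes out as a -4.3 kcal/mol reaction energy at B3LYP/def2-SVP//B3LYP-D3(BJ)/def2-SVP in the gas phase, in electronic energy, between the separate, relaxed molecules of the two sides. From B3LYP-D3(BJ)/def2-SVP to B3LYP/def2-SVP//B3LYP-D3(BJ)/def2-SVP the barrier, counted from the separated molecules, rises by 6.2 kcal/mol; both barriers are in electronic energy in the gas phase.

Two levels remain, and each differs from the geometry's own in method and in basis set. The step faces a 27.4 kcal/mol barrier at ωB97X-D/6-311+G(d,p)//B3LYP-D3(BJ)/def2-SVP in the gas phase, in electronic energy, above the separated molecules. Alongside it stands a -14.0 kcal/mol reaction energy at ωB97X-D/6-311+G(d,p)//B3LYP-D3(BJ)/def2-SVP in the gas phase, in electronic energy, between the separate, relaxed molecules of the two sides. From B3LYP-D3(BJ)/def2-SVP to ωB97X-D/6-311+G(d,p)//B3LYP-D3(BJ)/def2-SVP the barrier, counted from the separated molecules, rises by 4.9 kcal/mol; both barriers are in electronic energy in the gas phase.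

The last level on my list gives a 28.1 kcal/mol barrier at ωB97M-V/def2-TZVP//B3LYP-D3(BJ)/def2-SVP in the gas phase, in electronic energy, above the separated molecules. With it comes a -15.4 kcal/mol reaction energy at ωB97M-V/def2-TZVP//B3LYP-D3(BJ)/def2-SVP in the gas phase, in electronic energy, between the separate, relaxed molecules of the two sides. From B3LYP-D3(BJ)/def2-SVP to ωB97M-V/def2-TZVP//B3LYP-D3(BJ)/def2-SVP the barrier, counted from the separated molecules, rises by 5.6 kcal/mol; both barriers are in electronic energy in the gas phase.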